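The reactant is an allyl aryl ether: a benzene ring bears an allyloxy group and, meta to it, a cyclopropyl group. In the product the allyl group sits on the ring carbon between these two substituents, and the ring oxygen has turned into a carbonyl oxygen.

`C1CC1[c:11]1[cH:1][cH:10][cH:13][c:12]([O:4][CH2:5][CH:6]=[CH2:2])[cH:3]1>>C1CC1[C:11]1=[CH:1][CH:10]=[CH:13][C:12](=[O:4])[C@@H:3]1[CH2:2][CH:6]=[CH2:5]`

One bond forms, C3-C2, and one bond breaks, O4-C5.

In e, and in the order reactant end of the path, transition state, product end, the labelled atoms bear these IAO charges, at B3LYP-D3(BJ)/def2-SVP: C3 -0.18, -0.16, -0.15; C12 0.21, 0.27, 0.35; O4 -0.33, -0.45, -0.42; C5 -0.04, -0.15, -0.29; C6 -0.13, -0.17, -0.11; C2 -0.29, -0.20, -0.22; C13 -0.21, -0.20, -0.20; C10 -0.12, -0.12, -0.10; C1 -0.18, -0.18, -0.18; C11 0.03, 0.02, 0.05.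

O4 is the ether oxygen, joined to the ring on one side and to the allyl methylene carbon C5 on the other. For these two neighbours the calculation finds that the two largest shifts toward negative charge among the labelled atoms on the way to the transition state are O4's and C5's: 0.12 e and 0.11 e.

The Wiberg bond orders (IAO basis, at B3LYP-D3(BJ)/def2-SVP) of the bonds that change, again at the reactant end of the path, the transition state and the product end: C3-C2 0.00, 0.37, 0.94; O4-C5 0.95, 0.31, 0.00; C12-O4 1.06, 1.43, 1.78; C5-C6 1.02, 1.51, 1.96; C3-C12 1.35, 1.18, 0.96; C6-C2 1.97, 1.43, 1.04; C11-C3 1.43, 1.23, 1.01; C13-C10 1.41, 1.58, 1.72; C10-C1 1.46, 1.30, 1.15; C1-C11 1.36, 1.52, 1.72.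

C2 is the terminal methylene carbon of the allyl group, and C3 is the ring carbon that lies between the carbon with the oxygen and the carbon with the cyclopropyl group. The transition state has a chair shape with six of the labelled atoms in a ring, and at the transition state O4-C5, which breaks, has gone through 68% of its change in bond order, the most among the bonds that form or break, and C3-C2, which forms, through 40%, the least.

Over the bonds that form or break (C3-C2 and O4-C5), and not over those that only change their order, the synchronicity at the transition state comes to 0.74; at 1 all of them would have gone through the same share of their change in bond order.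

In the mode that belongs to the single imaginary frequency of 388i cm-1 at the transition state, O4-C5 and C3-C2 share the stretching of the two forming and breaking bonds about evenly: 51% and 49%.

Reactant end of the path, transition state, product end: in that order, the sum of the Wiberg orders of the changing bonds that end at one atom: O4 (O4-C5 and C12-O4): 2.01, 1.74, 1.78, the transition state's neither the lowest nor the highest of the three by as much as 0.10; C5 (O4-C5 and C5-C6): 1.97, 1.82, 1.96, the transition state's the lowest of the three.

From the allyl aryl ether to the chair-shaped saddle point the computed climb is a 39.5 kcal/mol barrier in electronic energy above the reactant at its lowest located minimum at ωB97M-V/def2-TZVP//B3LYP-D3(BJ)/def2-SVP in the gas phase.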